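`N#C[C:4]1=[C:10](C#N)[C@@:5]2(c3ccccn3)[CH:1]=[CH:7][C@@H:8]1[CH2:9][CH2:2]2`

Bridgehead C5 carries a pyridyl ring, joined through the ring carbon next to its nitrogen, bridgehead C8 carries a hydrogen, and C10, next to C5, and C4, next to C8, each carry a cyano group: `N#C[C:4]1=[C:10](C#N)[C@@:5]2(c3ccccn3)[CH:1]=[CH:7][C@@H:8]1[CH2:9][CH2:2]2>>N#C[c:4]1[c:10](C#N)[c:5](-c2ccccn2)[cH:1][cH:7][cH:8]1.[CH2:9]=[CH2:2]`.

As drawn, from left to right, this step is a retro-Diels-Alder loss of an alkene from a bicyclooctadiene to an arene.

Left side, for my notes: one molecule, with three two-carbon bridges between two bridgehead carbons. One bridge is the double bond C10-C4 with its two cyano groups. The second is the double bond C7-C1, with one hydrogen on each end. The third is saturated: two methylene carbons, C2 and C9, linked by a single bond, with C2 attached to C5 and C9 attached to C8. In this molecule C5 has four carbon neighbours: C1, C2, C10 and the pyridyl carbon. C8 has three carbon neighbours, C4, C7 and C9, plus its hydrogen.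

Right side: two molecules. One is ethene, made of C9 and C2 with their hydrogens. The other is a benzene ring built from C1, C4, C5, C7, C8 and C10, with a cyano group on each of C4 and C10, the pyridyl ring on C5, and a hydrogen on each of C1, C7 and C8.

Bonds gone on the product side: C5-C2 and C8-C9. No bond joins two atoms that were apart in the reactant. C9-C2 rises to a double bond. C5-C10, C5-C1, C4-C8 and C8-C7, all single in the reactant, gain double-bond character as bonds of the benzene ring. C10-C4 and C7-C1, both double in the reactant, are bonds of that same ring on the product side.

By reaction energy is meant the difference between the separate, relaxed molecules of the two sides; the energies are electronic, in the gas phase; the geometries come from B3LYP-D3(BJ)/def2-SVP and stay the same at both levels.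

At B3LYP-D3(BJ)/def2-SVP this step's reaction energy is 0.2 kcal/mol; at ωB97M-V/def2-TZVP it is 4.3 kcal/mol, a shift of +4.1 kcal/mol.

For this class (149 counted steps), shifts run from +2.4 kcal/mol to +5.3 kcal/mol in eight cases of ten, with a median of +3.6 kcal/mol; this step is among those counted and lies inside that span.

For a further step of this class, the estimate of the reaction energy at ωB97M-V/def2-TZVP is the value at B3LYP-D3(BJ)/def2-SVP plus 3.6 kcal/mol, allowing 1.7 kcal/mol, that span's farthest reach from its median; such a margin covers the move from one level to the other and says nothing of the error left at the second.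

On this step: 0.2 kcal/mol plus 3.6 kcal/mol gives 3.8 kcal/mol, against 4.3 kcal/mol at ωB97M-V/def2-TZVP; the two values lie 0.5 kcal/mol apart, inside the margin.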